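How high is the barrier when this ring starts to move? We put the molecule on the board and read it atom by atom. `C(C(Cc1ccc(cc1)C(C)(C)C)(CN)C([N:1]1[CH2:3][CH2:6][N:2]([CH3:4])[CH2:7][CH2:5]1)=O)c1ccc(C(C)(C)C)cc1` The ring runs N1, C3, C6, N2, C7, C5 and back to N1. OrbMol v2 (a neural network potential) supplied structures and energies. N1 carries the carbonyl, and the carbonyl carbon sits on a quaternary carbon that holds an aminomethyl arm and two benzyl arms, each with a tert-butyl group at the para position. N2 carries the methyl C4. The chain that moves, C7-C5-N1-C3-C6-N2, is the ring itself, with every bond intact. What happens here is a piperazine ring leaving its chair. The chair is the one in which C4 on N2 is equatorial. From the chair the ring passes to a twist-boat.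

The forecaster saw first that this was no plain saturated ring: N1 carried the carbonyl, sat nearly flat and shared its lone pair with the amide, which eased the torsional cost at that end and made the way out of the chair somewhat easier than in cyclohexane. The crest, it reasoned, was a half-chair-like passage whose cost lay mainly in eclipsing along C3-C6 and C7-C5 and around N2. It took the methyl C4 to start in its most comfortable position and to stay roughly pseudo-equatorial in the twist-boat at a small gauche penalty, while N2 softened the crest a little by pyramidal relaxation. The quaternary carbon with its two large benzyl arms pressed on C3 and C5 and probably turned the amide a little, but that strain already existed in the chair, and the forecaster allowed it only a small net effect. The aminomethyl arm lay too far away to bond to N2 and counted as a spectator. It therefore settled on a barrier a little below that of cyclohexane and a twist-boat sitting in a shallow well, some way above the chair.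

Now we turn to the calculation. Gas-phase electronic energy is meant, counted from the first minimum. The path out of the chair meets a barrier of 7.2 kcal/mol. The barrier comes from a single initial conformer. The end lies 4.0 kcal/mol above the start. The twist-boat sits behind a return barrier of 3.2 kcal/mol. The potential was built to copy ωB97M-V with def2-TZVPD. We track the ring along the path. At the transition state the total pucker of the ring comes to 0.61 Å; it is 0.56 Å in the chair and 0.75 Å in the twist-boat. At the transition state the total of the bond angles around N2 comes to 332°; it is about 330° in the chair and about 335° in the twist-boat. Then we hold the forecast up against the calculation. The guess for the barrier, 9.5 kcal/mol, ended up 2.3 kcal/mol too high. On end minus start the forecaster offered 5.0 kcal/mol, which is 1.0 kcal/mol too high. The step ends before the inverted chair, which was left out.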